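On seeing `Brc1cccc([C:5]2=[CH:2][C:8](=[O:9])[C:10](=[O:6])[O:3]2)c1>>Brc1cccc([C:5]([CH:2]=[C:8]=[O:9])=[O:3])c1.[C-:10]#[O+:6]`, the forecaster pictured a five-membered ring giving up its carbon C10 as carbon monoxide. The step drawn here, read from left to right, is a loss of carbon monoxide from a furan-2,3-dione to an alpha-oxoketene.

The drawing alone settles a good deal. The ring runs from O3 through C5, C2, C8 and C10 and closes back on O3. C5 carries the bromophenyl group and is doubly bonded to C2. C8 and C10 are neighbouring carbonyl carbons, with O9 on C8 and O6 on C10. Two bonds break, O3-C10 and C10-C8, and both of them end on C10. That atom departs with O6 and leaves an open chain. In this chain O3-C5 rises to a double bond, C2-C5 drops to a single bond and C8-C2 rises to a double bond, while in the departing fragment C10-O6 rises to a triple bond. C8 ends as the central carbon of the ketene, and C5 ends as a ketone carbon that still bears the aryl ring.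

What remained open to the forecaster was how far each bond would have stretched at the transition state, where that point would lie on the path and how high it would stand. The forecaster judged the bond between the two carbonyl carbons to be the weaker of the pair. The forecaster expected C10-C8 to be well on its way to broken at the transition state. O3-C10 was expected to lag and to be moderately extended, since cleaving it would create acyl character at C5 that the aryl group should stabilise. The forecaster reasoned that the two adjacent carbonyls should weaken the bond between them. It reasoned that carbon monoxide should be a favourable fragment to expel. The forecaster inferred a figure for the barrier from these two points. The forecaster argued that both bonds would be clearly elongated and that the carbon monoxide would be largely formed. It reasoned that the ketene and ketone geometries would still be unrelaxed. The forecaster concluded that the transition state should stand midway along the path.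

The distances are the place to begin. For the carbon-oxygen bond in the ring, the optimised structures have O3-C10 measuring 1.39 Å at the reactant end of the path and O3-C10 measuring 2.07 Å at the transition state. The forecast of 1.75 Å for O3-C10 is 0.32 Å shorter than the calculated value. Next comes the carbon-carbon bond on the other side of C10, with C10-C8 measuring 1.56 Å at the reactant end of the path and C10-C8 measuring 2.07 Å at the transition state. For this bond, the forecast of 2.05 Å for C10-C8 is 0.02 Å shorter than the calculated value and counts as a hit.

Distances say how far the atoms have moved, and bond orders give a second view of the same structure. By bond order is meant the Wiberg bond order in the IAO basis, by charge the IAO charge, at B3LYP-D3(BJ)/def2-SVP. At the saddle point the calculation finds O3-C10 with a bond order of 0.25 at the transition state and C10-C8 with a bond order of 0.36. The same saddle point has O3-C5 with a bond order of 1.55, C10-O6 with a bond order of 2.39 and C8-C2 with a bond order of 1.44. Along the chain toward the ketene stand C2-C5 with a bond order of 1.21 and O9-C8 with a bond order of 1.95.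

How far has each breaking bond come? O3-C10 has covered 76% of the way to its product bond order, and C10-C8 has covered 58% of the way to its product bond order. The two breaking bonds have made 67% of their change in bond order on average. Along the path C10-C8 lags behind O3-C10. The forecast that O3-C10 would be the one to lag does not hold. As to where the saddle point sits on the path, the blind forecast that the transition state would be central does not hold: the saddle point is late. The path has a single stage.

The charges of the three ring atoms around the breaking bonds come next. For the ring oxygen the calculation places -0.32 e on O3 at the reactant end of the path beside -0.42 e on O3 at the transition state. The departing carbon has 0.47 e on C10 at the reactant end of the path and 0.28 e on C10 at the transition state. Its carbon neighbour in the ring has 0.30 e on C8 at the reactant end of the path and 0.43 e on C8 at the transition state.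

What remains is the energy of the step. Barriers are counted from the minimum at the reactant end of the path; unless something else is named they are given in electronic energy, in the gas phase, at ωB97M-V/def2-TZVP//B3LYP-D3(BJ)/def2-SVP. For the step as a whole the calculation assigns a reaction energy of 11.8 kcal/mol in electronic energy between the minima at the two ends of the path at ωB97M-V/def2-TZVP//B3LYP-D3(BJ)/def2-SVP in the gas phase. Two continuum media can be set beside the gas phase. Going from the gas phase to the SMD (solvation model based on density) continuum model of toluene at B3LYP-D3(BJ)/def2-SVP, in electronic energy, raises the barrier, counted from the reactant at its lowest located minimum, by 2.9 kcal/mol. Going from the gas phase to the SMD (solvation model based on density) continuum model of acetonitrile at B3LYP-D3(BJ)/def2-SVP, in electronic energy, raises the barrier, counted from the reactant at its lowest located minimum, by 4.6 kcal/mol. Now the height of the barrier itself, across the functionals and basis sets. On the geometries optimised at B3LYP-D3(BJ)/def2-SVP, the saddle point's and those of the minima on both sides, the barrier in electronic energy above the minimum at the reactant end of the path in the gas phase comes to 28.0 kcal/mol at B3LYP-D3(BJ)/def2-SVP, 26.9 kcal/mol at B3LYP-D3(BJ)/6-31G(d), 34.2 kcal/mol at PBE0-D3(BJ)/def2-SVP, 31.9 kcal/mol at PBE0-D3(BJ)/def2-TZVP and 27.7 kcal/mol at ωB97M-V/def2-TZVP. The blind forecast of 33.0 kcal/mol for the barrier in electronic energy above the minimum at the reactant end of the path at ωB97M-V/def2-TZVP//B3LYP-D3(BJ)/def2-SVP in the gas phase lies 5.3 kcal/mol over the calculated value.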